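Notes to self on a pair of four-carbon ring closures. Start from the drawing of the amino member, `C/[C:8](N)=[C:3](N)\[CH:9]=[CH:2]/N>>C[C:8]1(N)[CH:2](N)[CH:9]=[C:3]1N`. The chain runs C8, C3, C9, C2. C8 carries a methyl group and an amino group, C3 carries an amino group, and C9 carries only hydrogen. C8-C2 forms, so a ring of four atoms closes. In the drawn structures C3-C8 drops to a single bond, C3-C9 rises to a double bond, and C9-C2 drops to a single bond.

The hydroxy member is `C/[C:8](N)=[C:3](N)\[CH:9]=[CH:2]/O>>C[C:8]1(N)[CH:2](O)[CH:9]=[C:3]1N`. The one change is the group on C2: amino in one member, hydroxy in the other. It sits directly on an atom that gains a bond.

What would one expect from the structures alone? The forecaster reasoned that an amino group on C2 gives its lone pair to the conjugated chain more strongly than a hydroxy group does. It reasoned that this stabilisation of the open diene would be given up as C2 becomes a saturated ring carbon, and that the hydroxy member would give up less of it. The forecaster also pictured the group on C2 passing close to the methyl and amino groups on C8 during closure, and it thought that the hydroxy group would need less room there. The forecaster concluded that the hydroxy member should close over the lower barrier, with a gap between the two members.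

Convention before any energy: energies are given in electronic energy at ωB97M-V/def2-TZVP//B3LYP-D3(BJ)/def2-SVP in the gas phase, unless something else is named, and a barrier is counted from the minimum at the reactant end of the path. For the effect of the change, the calculation gives that the barrier in electronic energy above the minimum at the reactant end of the path at ωB97M-V/def2-TZVP//B3LYP-D3(BJ)/def2-SVP in the gas phase of the hydroxy member lies 2.0 kcal/mol above that of the amino member. On which member: the blind forecast that the hydroxy member would have the lower barrier does not hold: the barrier in electronic energy above the minimum at the reactant end of the path at ωB97M-V/def2-TZVP//B3LYP-D3(BJ)/def2-SVP in the gas phase for the amino member, 44.5 kcal/mol, is lower than that for the hydroxy member, 46.5 kcal/mol. On the size of the gap: the blind forecast of 3.0 kcal/mol for the gap by which the hydroxy member would lie below the other, both barriers taken in electronic energy above the minimum at the reactant end of the path at ωB97M-V/def2-TZVP//B3LYP-D3(BJ)/def2-SVP in the gas phase, came out 5.0 kcal/mol too large.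

Now the two saddle points. The changed group stands on C2. The bond to ask about is C8-C2, and the calculation gives that C8-C2 at the transition state of the amino member, 2.24 Å, and that bond at the transition state of the hydroxy member, 2.23 Å, are about the same. On position along the path, the transition state is central in both members. The geometry's own level gives a 42.3 kcal/mol barrier in electronic energy above the minimum at the reactant end of the path at B3LYP-D3(BJ)/def2-SVP in the gas phase for the amino member. There it also gives a 44.3 kcal/mol barrier in electronic energy above the minimum at the reactant end of the path at B3LYP-D3(BJ)/def2-SVP in the gas phase for the hydroxy member. For where the step ends, the calculation gives that the reaction energy in electronic energy between the minima at the two ends of the path at ωB97M-V/def2-TZVP//B3LYP-D3(BJ)/def2-SVP in the gas phase for the hydroxy member, 7.7 kcal/mol, is lower than that for the amino member, 9.4 kcal/mol.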